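In `C[C:4]#[N+:8][S-:1]` a methyl group sits on C4, which is triply bonded to N8; N8 carries a formal positive charge and the terminal sulfur S1 a formal negative charge. In `COC[C:6](c1ncco1)=[O:2]` the carbonyl carbon C6 bears a methoxymethyl group and an oxazole ring, attached through the ring carbon that lies between the ring nitrogen and the ring oxygen, and O2 is the carbonyl oxygen. The product drawn is `COC[C@@:6]1(c2ncco2)[C:4](C)=[N:8][S:1][O:2]1`. As drawn, from left to right, this step is a 1,3-dipolar cycloaddition of a nitrile sulfide to a carbonyl group. This way round is one of two ways in which these two partners could add; calculation alone does not settle which way such partners take in an experiment. Two bonds form: C4-C6 joins the nitrile carbon to the carbonyl carbon, and S1-O2 joins the sulfur to the carbonyl oxygen. C6-O2 drops to a single bond, and C4-N8, triple in the nitrile sulfide, is drawn as a double bond in the product. The product contains a five-membered ring, running O2, S1, N8, C4, C6, and the formal charges on N8 and S1 are gone. C6 is now a stereocentre, drawn as one configuration, with four different substituents: O2, C4, the methoxymethyl group and the oxazole ring. The level is B3LYP-D3(BJ)/def2-SVP throughout, and the kind of energy is electronic; each barrier stands above the separated molecules; no structure was relaxed in a solvent model: each such model acts on the gas-phase geometries as they are. This step's barrier is 11.4 kcal/mol in the gas phase and 17.6 kcal/mol in a conductor-like polarizable continuum model of acetonitrile; that makes a shift of +6.2 kcal/mol. Among the steps counted for the class, 49 in all, the same change of medium shifts the barrier by +3.8 kcal/mol in the median, and by +2.1 kcal/mol to +5.4 kcal/mol in eight of ten; this step is not one of the counted; it lies above that span; this step carries the note above, and most steps with such a note were left out of such counts. When a further step of the class is taken up, the estimate of the barrier in the conductor-like model of acetonitrile is the value in the gas phase plus 3.8 kcal/mol, in most cases within 1.7 kcal/mol (so far does the span reach from its median); the margin tells how well the one medium's barrier can stand in for the other's, nothing on the continuum model's accuracy. With this step's own numbers the rule reads 11.4 kcal/mol plus 3.8 kcal/mol, or 15.2 kcal/mol; the calculation in the conductor-like model of acetonitrile gives 17.6 kcal/mol, a distance of 2.4 kcal/mol, outside the margin; with nothing added the gap would be 6.2 kcal/mol.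

How often such an estimate holds was counted on some computed cases of the class; for further cases it may hold less often.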